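`C[CH2:6][CH2:3][C:1](N)(O)[CH3:8]`

The forecaster thought at once of a ring of six reacting atoms, in which one carbon-carbon bond and two bonds to hydrogen would be given up in return for two new double bonds and one molecule of dihydrogen. The forecaster reasoned that such an exchange should cost the molecule dearly, and it reasoned that the barrier should carry much of that cost. The forecaster expected the transition state to be late for the same reason. On the two bonds to hydrogen, the forecaster argued that the side bearing the amino and hydroxyl groups would release its hydrogen reluctantly. The forecaster expected C6-H6 to be stretched somewhat less than C8-H8 at the saddle point.

What can be read off the structures before any number is asked for? The reactant is `C[CH2:6][CH2:3][C:1](N)(O)[CH3:8]`. C1 bears the amino group, the hydroxyl group, the methyl carbon C8 and the methylene carbon C3. C3 is bonded to C6, which holds H6 and a methyl group. Between reactant and products, C1-C3 breaks, C6-H6 breaks and C8-H8 breaks, while H6-H8 forms. C3-C6 rises to a double bond in `[CH2:3]=[CH:6]C`, and C1-C8 rises to a double bond in `[CH2:8]=[C:1](N)O`. The third product is `[H][H]`. The ring of six atoms at the saddle point runs through H6, C6, C3, C1, C8 and H8.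

The first thing to know is where the atoms stand at the saddle point. The calculation gives lengths of 0.91 Å for H6-H8 and 1.56 Å for C6-H6 and 2.39 Å for C1-C3 and 1.50 Å for C8-H8 at the transition state. The guess that C6-H6 would be stretched less than C8-H8 does not hold: C6-H6 is slightly the longer of the two.

Lengths alone do not tell what share of each bond remains, and that calls for a definition: the bond orders are of Wiberg's kind, in the IAO basis and the charges are IAO charges, at B3LYP-D3(BJ)/def2-SVP on the data set's geometries. With that in hand, the calculation gives a C1-C3 bond order of 0.31 at the transition state and an H6-H8 bond order of 0.53. For the two bonds to hydrogen it gives a C6-H6 bond order of 0.32 and a C8-H8 bond order of 0.38. How far has each of these come? For the carbon-carbon bond and the new bond between the hydrogens: C1-C3 has made 68% of its change in bond order, and H6-H8 has made 53% of its change in bond order. For the ring as a whole: on average the four forming and breaking bonds stand at 62% of their change in bond order. On the two bonds to hydrogen set side by side: at the transition state, C6-H6 and C8-H8 are about equally far along. The two emerging double bonds show a C3-C6 bond order of 1.55 at the transition state and a C1-C8 bond order of 1.42. How evenly do the changes share the work? The calculation gives a synchronicity of 0.95 at the transition state.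

Next comes the height, and a height needs a convention: the level is B3LYP-D3/TZVP in the gas phase and the energies are given in electronic energy, unless something else is named; a barrier is counted from the reactant as the data set optimised it on its own. The energies are the RGD1 data set's own, at B3LYP-D3/TZVP; the set assigned the saddle point to this reaction with a trained classifier and reports no path followed from it at a DFT level; bond orders and charges are ours, at B3LYP-D3(BJ)/def2-SVP on the data set's geometries. For the climb the calculation gives a barrier of 93.8 kcal/mol in electronic energy at B3LYP-D3/TZVP in the gas phase (above the reactant as the data set optimised it on its own). What do the three products cost against the reactant? The calculation gives a reaction energy of 53.8 kcal/mol in electronic energy at B3LYP-D3/TZVP in the gas phase (between the molecules of the two sides, each as the data set optimised it on its own). For the back reaction it gives a reverse barrier of 40.0 kcal/mol in electronic energy at B3LYP-D3/TZVP in the gas phase (above the separate products, each as the data set optimised it on its own).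

Now the guesses, one at a time. On the height: the blind forecast of 78.0 kcal/mol for the barrier in electronic energy at B3LYP-D3/TZVP in the gas phase (above the reactant as the data set optimised it on its own) came out 15.8 kcal/mol too low. On the look of the saddle point: the blind forecast that the transition state would be late holds: the saddle point is late. On the bond from C6 to its hydrogen: the blind forecast of 1.45 Å for C6-H6 at the transition state came out 0.11 Å too short, which counts as a hit. On the bond from C8 to its hydrogen: the forecast of 1.52 Å for C8-H8 came out 0.02 Å too long, which counts as a hit.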